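`C[N:6]([C:8](c1ccccc1Cl)=[O:3])[SiH:5](C)C>>C/[N:6]=[C:8](\c1ccccc1Cl)[O:3][SiH:5](C)C`

`C[N:6]([CH:8]=[O:3])[SiH:5](C)C>>C/[N:6]=[CH:8]/[O:3][SiH:5](C)C`

Read from left to right, both reactions drawn here are of one class: each is a 1,3-shift of a silyl group from nitrogen to oxygen.

Constant across both: nitrogen N6 carries a methyl group and a dimethylsilyl group, and it is bonded to the carbonyl carbon C8, whose oxygen is O3. So both reactants are amides with silicon on the nitrogen. Si5 keeps its two methyl groups and its hydrogen throughout. In both reactions Si5-O3 forms and Si5-N6 breaks. Meanwhile N6-C8 rises to a double bond and C8-O3 drops to a single bond.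

The one thing changed is the group on C8. The 2-chlorophenyl member has a benzamide as reactant. The 2-chlorophenyl group is a six-membered carbon ring with one chlorine. That ring is joined to C8 through one ring carbon, and the chlorine sits on the neighbouring ring carbon, further off from the reacting atoms. The hydrogen member has a formamide as reactant, with a plain hydrogen on C8. As drawn, C8 gains no neighbour and loses none, but it is bonded directly to both N6 and O3, so the varied group sits right next to the atoms that exchange silicon. Both products are silyl imidates: Si5 on O3, the methyl group still on N6, and the varied group still on C8.

Gaps of 1.0 kcal/mol or less are left uncalled; the numbers compared are electronic energies in the gas phase; one set of geometries, from B3LYP-D3(BJ)/def2-SVP, serves both levels; either member's barrier starts from the reactant at its lowest located minimum.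

At M06-2X/def2-TZVP the barrier is 15.1 kcal/mol for the 2-chlorophenyl member and 19.0 kcal/mol for the hydrogen member: the two lie 3.9 kcal/mol apart, and the 2-chlorophenyl member has the lower barrier.

The barriers at ωB97M-V/def2-TZVP are 13.9 kcal/mol for the 2-chlorophenyl member and 17.6 kcal/mol for the hydrogen member; the 2-chlorophenyl member's is the lower by 3.7 kcal/mol.

Going from M06-2X/def2-TZVP to ωB97M-V/def2-TZVP, the barrier of the 2-chlorophenyl member moves by -1.2 kcal/mol, that of the hydrogen member by -1.4 kcal/mol; the hydrogen member's barrier less the 2-chlorophenyl member's makes a gap of +3.9 kcal/mol before the change and of +3.7 kcal/mol after, a move of 0.2 kcal/mol.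

Taking the counted pairs of the class together, 244 pairs of 171 reactions, the median size of a barrier's move is 1.3 kcal/mol, that of a gap's move 0.3 kcal/mol; 0.7 kcal/mol or less holds for eight of ten gaps; 154 of the pairs have a gap that is called at M06-2X/def2-TZVP: at ωB97M-V/def2-TZVP the order is kept in 135 of these, turned round in none and too close to call in 19; this pair is one of those counted.

As for a further pair of this class, the gap at M06-2X/def2-TZVP carries over to ωB97M-V/def2-TZVP as it is, within 0.7 kcal/mol in eight cases of ten; a barrier by itself moves by 1.3 kcal/mol in the median, at least twice as far as a gap (0.3 kcal/mol); these numbers are on the change of level alone, not on how true either level is.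

Worked on this pair: a move of 0.2 kcal/mol, within the 0.7 kcal/mol that eight of ten keep; the order of the two holds, with the 2-chlorophenyl member the lower at M06-2X/def2-TZVP as at ωB97M-V/def2-TZVP.

How often such an estimate holds was counted on some computed cases of the class; for further cases it may hold less often.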